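Which bonds change when methanol meets this fluorinated ketone, and which atoms end up carrying the two hydrogens?

Look at what stands on the reacting atoms in the drawing: `[CH3:6][OH:3].C[C:9](c1c(F)c(F)c(F)c(F)c1F)=[O:7]>>[CH2:6]=[O:3].C[C@H:9](c1c(F)c(F)c(F)c(F)c1F)[OH:7]`. The step drawn here, read from left to right, is an uncatalysed transfer of two hydrogens from an alcohol to a carbonyl group.

On the left, C6 is the carbon of methanol, bonded to three hydrogens and to the oxygen O3. One of those hydrogens is H6, and O3 carries H3. The other molecule is a ketone. Its carbonyl carbon C9 is double-bonded to O7 and also carries a methyl group and a pentafluorophenyl group, a six-membered ring of carbons with fluorine on each of the five carbons beyond the one bonded to C9.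

Now track the two hydrogens. H6 leaves C6 and passes to C9: the bond C6-H6 breaks and the new bond C9-H6 forms. H3 leaves O3 and passes to O7: the bond O3-H3 breaks and the new bond H3-O7 forms. C6-O3 rises to a double bond, and C9-O7 drops to a single bond.

On the right, C6 and O3 make up formaldehyde. C9 now bears four different substituents: the former H6, the hydroxyl oxygen O7 with the former H3 on it, the methyl group and the pentafluorophenyl group. The product alcohol is drawn as one of its two mirror-image forms.

Each barrier stands above the separated molecules; every structure stays as optimised in the gas phase; a solvent model changes the energy alone; one level serves throughout, B3LYP-D3(BJ)/def2-SVP, and the energies are electronic. This step's barrier stands at 23.5 kcal/mol in the gas phase and at 25.9 kcal/mol in a conductor-like polarizable continuum model of acetonitrile; the shift with the change of medium is +2.4 kcal/mol. Among the steps counted for the class, 249 in all, a median shift of +2.4 kcal/mol is found, and a span of +1.7 kcal/mol to +3.0 kcal/mol for eight of ten; this step, itself counted, lies within that span. Turning to a further step of this class, its barrier in the gas phase plus 2.4 kcal/mol stands for the one in the conductor-like model of acetonitrile, in most cases within 0.7 kcal/mol (so far does the span reach from its median); the margin is on the shift alone, not on how true the continuum model is. Put to this step, the rule gives 23.5 kcal/mol plus 2.4 kcal/mol, or 25.9 kcal/mol: to the tenth the barrier computed in the conductor-like model of acetonitrile; with nothing added the gap would be 2.4 kcal/mol.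

How often such an estimate holds was counted on some computed cases of the class; for further cases it may hold less often.

With the geometries unchanged, a better level, ωB97M-V/def2-TZVP, gives this step a gas-phase barrier of 32.2 kcal/mol.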